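`O=c1o[cH:2][cH:9][cH:1][cH:7]1.CC[C:5](C=O)=[CH2:4]>>CC[C@:5]1(C=O)[C@@H:2]2OC(=O)[C@@H:7]([CH:1]=[CH:9]2)[CH2:4]1`

`O=c1o[cH:2][cH:9][cH:1][cH:7]1.O=C[C:5](Br)=[CH2:4]>>O=C[C@@:5]1(Br)[C@@H:2]2OC(=O)[C@@H:7]([CH:1]=[CH:9]2)[CH2:4]1`

As drawn, from left to right, either reaction is a Diels-Alder reaction of a 2-pyrone with an alkene.

The single change between the two structures is the group on C5 of the alkene: the ethyl member carries an ethyl group there, the bromo member a bromine atom. All other atoms of the two drawings are the same. In both members the diene is a six-membered lactone ring: the ring oxygen is bonded to the carbonyl carbon and to C2, and the ring runs on through C9 and C1 to C7, which is bonded back to the carbonyl carbon. In the alkene, a terminal methylene carbon, C4, is doubly bonded to C5, and C5 also bears a formyl group. Two bonds form, C7-C4 and C2-C5, and none breaks. C4-C5, C9-C2 and C7-C1 each drop to a single bond, and C1-C9 rises to a double bond. The changed group therefore stands directly on a reacting atom, C5, one end of the new bond C2-C5. Each product is a bicyclic lactone with C2 and C7 as bridgeheads, joined by three two-atom bridges: the ring oxygen with the carbonyl carbon, C9 with C1, and C5 with C4.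

Both levels use one set of geometries, optimised at B3LYP-D3(BJ)/def2-SVP; for either member a barrier is the height above the separated molecules; a gap is called only where it is larger than 1.0 kcal/mol; the barriers are given in electronic energy, in the gas phase.

The barriers at B3LYP-D3(BJ)/def2-SVP are 14.0 kcal/mol for the ethyl member and 11.9 kcal/mol for the bromo member; the bromo member's is the lower by 2.1 kcal/mol.

The ethyl member comes to a barrier of 19.0 kcal/mol at ωB97M-V/def2-TZVP, the bromo member to one of 17.9 kcal/mol; the gap is 1.1 kcal/mol, and the lower barrier is the bromo member's.

Between B3LYP-D3(BJ)/def2-SVP and ωB97M-V/def2-TZVP the two barriers move by +5.0 kcal/mol (the ethyl member) and +6.0 kcal/mol (the bromo member); the gap, the bromo member's barrier less the ethyl member's, goes from -2.1 kcal/mol to -1.1 kcal/mol: a move of 1.0 kcal/mol.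

For the 178 pairs counted in this class, which 125 reactions make up, a gap moves by 0.5 kcal/mol in the median where a barrier moves by 4.4 kcal/mol (sizes alone), and by 1.1 kcal/mol or less in eight pairs of ten; 128 of the pairs have a gap that is called at B3LYP-D3(BJ)/def2-SVP: at ωB97M-V/def2-TZVP the order is kept in 114 of these, turned round in 1 and too close to call in 13; this pair is among those counted.

With a further pair of the class in view, take the gap at B3LYP-D3(BJ)/def2-SVP as the estimate of the gap at ωB97M-V/def2-TZVP, usually to within 1.1 kcal/mol; the barriers themselves move at least twice as far: 4.4 kcal/mol in the median against 0.5 kcal/mol; how true either level is lies outside these numbers.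

This pair's gap moves by 1.0 kcal/mol, within the allowance of 1.1 kcal/mol; the bromo member has the lower barrier at B3LYP-D3(BJ)/def2-SVP and at ωB97M-V/def2-TZVP alike: the order holds.

How often such an estimate holds was counted on some computed cases of the class; for further cases it may hold less often.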